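`c1ccc(-c2ccc(cc2)Cl)c(F)[c:8]1[C:2](=[O:1])[NH:7][c:6]1cccc[c:5]1CC(=[O:3])O`
`n1cc[n:17][c:13]([C:12](=[O:14])[NH:16][c:9]2[cH:10]nn3ccc(N4CC(C)(C)C[C@@H]4c4cc(ccc4F)F)nc23)[cH:11]1`

The moving part is the bond from an amide carbonyl carbon to a nitrogen bearing one hydrogen and one aromatic ring: C2-N7 in `c1ccc(-c2ccc(cc2)Cl)c(F)[c:8]1[C:2](=[O:1])[NH:7][c:6]1cccc[c:5]1CC(=[O:3])O`, case A, and C12-N16 in `n1cc[n:17][c:13]([C:12](=[O:14])[NH:16][c:9]2[cH:10]nn3ccc(N4CC(C)(C)C[C@@H]4c4cc(ccc4F)F)nc23)[cH:11]1`, case B. Each shows a turn about the carbon-nitrogen bond of an N-aryl amide. At this axis the drawings share the same set of atoms: a carbonyl oxygen and a ring carbon on the carbon end, a hydrogen and a ring carbon on the nitrogen end. They part in the rings. In case A, C8 belongs to a benzene ring with fluorine on the neighbouring position and a chlorophenyl group beyond it, while C6 belongs to a benzene ring whose neighbouring C5 carries an acetic acid arm, with O3 as its carbonyl oxygen. In case B, C13 belongs to a pyrazine ring with N17 directly beside it, and C9 lies in the azole ring of a fused pyrazolopyrimidine, which also carries a dimethylpyrrolidine with a difluorophenyl group. Each drawing thus offers the amide hydrogen a partner: O3 in case A, N17 in case B. The source of the geometries and energies is the neural network potential OrbMol v2.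

Case A comes first, starting with the atoms around the carbonyl. The side of O1 of case A is held by C6 in the starting form and by H7 in the final form. The dihedral angle O1-C2-N7-H7 of case A goes from about 180° in the starting form to 112° at the top of the barrier and to about 10° in the final form. The torsion angle O1-C2-N7-C6 of case A moves from about -5° through -111° at the top of the barrier to about -170°. At the top of the barrier C6 and H7 of case A straddle the carbonyl plane and lean away from O1. C2-N7 of case A moves from 1.36 Å through 1.43 Å at the top of the barrier to 1.37 Å. At the top of the barrier the total of the bond angles around N7 of case A comes to about 345°; it is 360° in the starting form and 360° in the final form. C2-O1 of case A goes from 1.22 Å in the starting form to 1.20 Å at the top of the barrier and to 1.21 Å in the final form. In the starting form C2-C8 of case A is 1.51 Å, at the top of the barrier 1.51 Å, in the final form 1.50 Å. The acid arm is the next place to look. The contact H7···O3 of case A reads 2.1 Å at the top of the barrier, against 2.0 Å in the starting form and 3.0 Å in the final form. The group joined through C6-N7 of case A turns as well. The twist about C6-N7 (zero when flat) of case A reads about 15° at the top of the barrier, against about 35° in the starting form and about 40° in the final form. The group joined through C2-C8 of case A turns as well. Gas-phase electronic energy is meant, counted from the starting minimum. The whole motion costs a 15.9 kcal/mol barrier for case A. Each barrier comes from one starting conformer only. Counted from the start, the final form of case A is 5.0 kcal/mol higher, leaving a return barrier of case A of 10.9 kcal/mol.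

Case B runs through the same sequence of atoms. The side of O14 of case B is held by C9 in the starting form and by H16 in the final form. The torsion O14-C12-N16-H16 of case B moves from about -175° through 63° at the top of the barrier to about 0°. The torsion O14-C12-N16-C9 of case B moves from about -10° through -62° at the top of the barrier to about -160°. At the top of the barrier C9 and H16 of case B straddle the carbonyl plane and lean toward O14. C12-N16 of case B is 1.36 Å in the starting form, 1.44 Å at the top of the barrier and 1.36 Å in the final form. The sum of the three bond angles at N16 of case B moves from 358° through about 335° at the top of the barrier to 357°. C12-O14 of case B moves from 1.22 Å through 1.20 Å at the top of the barrier to 1.22 Å. The pyrazine nitrogen comes next. In the starting form H16···N17 of case B is 2.2 Å, at the top of the barrier 3.6 Å, in the final form 3.9 Å. C9-N16 of case B turns as well on the way. At the top of the barrier the departure from flat about C9-N16 of case B comes to about 40°; it is about 75° in the starting form and about 50° in the final form. A turn about C12-C13 of case B comes with the motion. The twist about C12-C13 (zero when flat) of case B moves from about 5° through about 30° at the top of the barrier to about 35°. The energy profile gives a climb of 23.8 kcal/mol to the saddle point for case B and 20.7 kcal/mol for the reverse step of case B. The second minimum of case B sits 3.1 kcal/mol above the first.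

The two profiles can now be set side by side. The barrier of case B is 7.9 kcal/mol higher than that of case A. The axis is the same kind of bond in both drawings. The molecules differ in more than the groups next to the axis. Those outlying groups are the chlorophenyl ring on one side and the pyrrolidine with its difluorophenyl group on the other. Each molecule has one located transition state here, and more may exist. The geometries and energies above all share one origin. OrbMol v2 approximates ωB97M-V/def2-TZVPD.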